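Start with me at the reactant end of the path, with the two molecules as drawn, `O=[N+]([O-])C(F)(F)F` and `C=COC`. Take the first one in its labelled form, `FC(F)(F)[N+:3](=[O:6])[O-:8]`. What do you see? Nitrogen N3 carries the trifluoromethyl group and two oxygens: O6 on a double bond, and O8 on a single bond. O8 has the negative formal charge, and N3 has the positive one. Now the other molecule, `CO[CH:5]=[CH2:7]`. What is there to see? A carbon-carbon double bond, with the methoxy group on C5 and a methylene end at C7.

Now jump to the far end of the reaction and look at the product, `CO[C@H:5]1[O:8][N:3](C(F)(F)F)[O:6][CH2:7]1`. Count its ring: C5, O8, N3, O6, C7. That makes a ring of five atoms, and the formal charges are gone. What has to change to get there? O6-C7 forms, and O8-C5 forms. O6-N3 drops to a single bond, and C7-C5 drops to a single bond. Which groups stay where they were? The methoxy group stays on C5, and the trifluoromethyl group stays on N3. At the transition state the reacting atoms form a ring of five atoms, and its shape is endo.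

So you have the structures, and you have four questions to carry along the path. Where does the transition state lie? Where does each of the two new bonds reach the middle of its change? How many stages does the path have? And how high is the barrier?

Two conventions come in here. Note this one: the level is B3LYP-D3(BJ)/def2-SVP in the gas phase and the energies are given in electronic energy, unless something else is named; a barrier is counted from the complex of the two partners. And a second: charges are IAO charges and bond orders are Wiberg bond orders in the IAO basis.

Now walk the path from the reactant end. What should you watch? Watch the two gaps that the new bonds have to close, O6-C7 and O8-C5. In the calculation, 3% into the stretch of the path in which the bonds change, the electronic energy at B3LYP-D3(BJ)/def2-SVP in the gas phase stands at 6.8 kcal/mol above the complex of the two partners; O6-C7 is 2.51 Å long (bond order 0.06), O8-C5 is 2.57 Å long (0.05).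

Keep your eye on those same two gaps and move on to the saddle point. On the computed path, 53% into that stretch the energy stands at 20.6 kcal/mol; O6-C7 is 1.94 Å long (bond order 0.48), O8-C5 is 2.06 Å long (0.36).

Where, then, does the transition state lie? The transition state comes at 53% of the stretch of the path in which the bonds change, and judged by how far the bond changes have come, the transition state is central. How many stages are there? The path has a single stage. And what about each new bond taken by itself? O6-C7 reaches half of its change at 53% of the stretch of the path in which the bonds change, and O8-C5 reaches half of its change at 61% of that stretch.

That leaves your last question, the height of the climb. For this step, the calculation gives a 20.6 kcal/mol barrier in electronic energy above the complex of the two partners at B3LYP-D3(BJ)/def2-SVP in the gas phase. Right beside it you can put a 25.2 kcal/mol barrier in electronic energy above the complex of the two partners at ωB97M-V/def2-TZVP//B3LYP-D3(BJ)/def2-SVP in the gas phase.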